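`CC(C)/[CH:2]=[S+:5]/[O-:9].C/[CH:8]=[CH:3]/C=O>>CC(C)[C@@H:2]1[S:5][O:9][C@H:8](C)[C@H:3]1C=O`

`CC(C)/[CH:2]=[S+:5]/[O-:9].C/[CH:3]=[CH:8]/C>>CC(C)[C@@H:2]1[S:5][O:9][C@H:8](C)[C@H:3]1C`

Each of the two reactions drawn here, read from left to right, is a 1,3-dipolar cycloaddition of a sulfine (a thiocarbonyl oxide) to an alkene.

One swap separates the two drawings: the group on C3 is a formyl group in the formyl member and a methyl group in the methyl member. The rest is common to both. The sulfine has an isopropyl group and one hydrogen on C2, a double bond C2-S5, and O9 bonded to S5; the positive formal charge is on S5, the negative one on O9. The alkene partner has its double bond between C3 and C8, one hydrogen on each of these carbons, and a methyl group on C8.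

Bond changes, both members: two bonds form, C2-C3 and O9-C8, and no drawn bond breaks. C2-S5 drops to a single bond, and C3-C8 drops to a single bond. S5-O9 is drawn single on both sides. Note for later: the varied group sits directly on C3, an atom that gains a bond, and its own atoms keep their drawn bonds. Each product is a neutral saturated five-membered ring of C2, S5, O9, C8 and C3, with the isopropyl group on C2, the methyl group on C8 and the varied group on C3.

Two barriers that lie 1.0 kcal/mol or less apart count as too close to call; a barrier means, for both members, the height above the separated molecules; both kinds of energy rest on the geometries computed at B3LYP-D3(BJ)/def2-SVP, and the harmonic frequencies are computed there too; every barrier below is computed at B3LYP-D3(BJ)/def2-SVP in the gas phase; zero-point-corrected means that the zero-point energy of the harmonic vibrations is added to the electronic energy.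

In electronic energy the calculation gives 4.1 kcal/mol for the formyl member and 8.7 kcal/mol for the methyl member, a gap of 4.6 kcal/mol with the formyl member as the lower.

For the formyl member the barrier in the zero-point-corrected energy is 5.8 kcal/mol, for the methyl member it is 10.3 kcal/mol; between the two lies a gap of 4.5 kcal/mol, the formyl member being the lower.

The barriers move by +1.7 kcal/mol for the formyl member and by +1.6 kcal/mol for the methyl member between electronic energy and the zero-point-corrected energy; the gap, the methyl member's barrier less the formyl member's, goes from +4.6 kcal/mol to +4.5 kcal/mol: a move of 0.1 kcal/mol.

Taking the counted pairs of the class together, 436 pairs of 356 reactions, 1.5 kcal/mol is the median size of a barrier's move and 0.1 kcal/mol that of a gap's; eight of ten gaps move by 0.3 kcal/mol or less; of the 297 pairs whose gap is called in electronic energy, the order in the zero-point-corrected energy is the same in 288, the reverse in none and too close to call in 9; this pair is among those counted.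

With a further pair of the class in view, the gap in the zero-point-corrected energy is usually found within 0.3 kcal/mol of the gap in electronic energy; against a gap's 0.1 kcal/mol, a barrier's own median move is 1.5 kcal/mol: twice as much or more; these numbers leave aside how near the harmonic treatment comes to the truth.

Here the gap moves by 0.1 kcal/mol, which is within the allowance of 0.3 kcal/mol; the formyl member has the lower barrier in electronic energy and in the zero-point-corrected energy alike: the order holds.

How often such an estimate holds was counted on some computed cases of the class; for further cases it may hold less often.

The def2-SVP basis is too small for the bonds of oxidised sulfur. Outside that comparison, on the same geometries, the more reliable ωB97M-V/def2-TZVP gives electronic barriers of 15.7 kcal/mol for the formyl member and 19.2 kcal/mol for the methyl member.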